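`CC(C)/[CH:9]=[S+:1]/[O-:4].CC[C:8](C)=[CH2:7]>>CC[C@@:8]1(C)[C@H:9](C(C)C)[S:1][O:4][CH2:7]1`

`CC(C)/[CH:9]=[S+:1]/[O-:4].CCO[C:8](C)=[CH2:7]>>CCO[C@@:8]1(C)[C@H:9](C(C)C)[S:1][O:4][CH2:7]1`

As drawn, from left to right, either reaction is a 1,3-dipolar cycloaddition of a sulfine (a thiocarbonyl oxide) to an alkene.

Both the ethyl member and the ethoxy member start from one and the same sulfine, which has an isopropyl group and a hydrogen on C9, a double bond from C9 to S1, and O4 on S1; as drawn, S1 carries a formal positive charge and O4 a formal negative one. The partner in each case is an alkene with a methylene end, C7, double-bonded to C8, and C8 also carries a methyl group. Two bonds form in both reactions: C9-C8 and O4-C7. C9-S1 drops to a single bond, and C8-C7 drops to a single bond. The one change between the two reactions is the remaining group on C8: the ethyl member has an ethyl group there, joined through carbon, and the ethoxy member has an ethoxy group, joined through its oxygen. This group sits directly on a reacting atom, C8, which gains the new bond to C9. Each product is a neutral five-membered ring running S1, O4, C7, C8, C9, with the sulfur and oxygen next to each other. In it, C8 carries the methyl group and the changed group, and C9 keeps its isopropyl group and hydrogen.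

Both levels are asked on one set of geometries, optimised at B3LYP-D3(BJ)/def2-SVP; the two barriers have one kind of zero: the separated molecules; the numbers compared are electronic energies in the gas phase; two barriers that lie 1.0 kcal/mol or less apart count as too close to call. At M06-2X/def2-TZVP one finds a barrier of 23.7 kcal/mol for the ethyl member and of 29.0 kcal/mol for the ethoxy member; the gap is 5.3 kcal/mol, and the lower barrier is the ethyl member's. For the ethyl member the barrier at ωB97M-V/def2-TZVP is 24.0 kcal/mol, for the ethoxy member it is 29.5 kcal/mol; the ethyl member's is the lower by 5.5 kcal/mol. Between M06-2X/def2-TZVP and ωB97M-V/def2-TZVP the two barriers move by +0.3 kcal/mol (the ethyl member) and +0.5 kcal/mol (the ethoxy member); the ethoxy member's barrier less the ethyl member's makes a gap of +5.3 kcal/mol before the change and of +5.5 kcal/mol after, a move of 0.2 kcal/mol. Over 481 counted pairs, made of 378 reactions of this class, barriers move by 0.3 kcal/mol in the median, gaps by 0.2 kcal/mol, each taken without its sign; in eight of ten pairs the gap moves by 0.4 kcal/mol at most; the order that is called at M06-2X/def2-TZVP, in 337 pairs, stands at ωB97M-V/def2-TZVP in 320, is turned round in none and is too close to call in 17; this pair is one of those counted. As for a further pair of this class, the gap at ωB97M-V/def2-TZVP is estimated as the gap at M06-2X/def2-TZVP, plus or minus 0.4 kcal/mol in eight cases of ten; the barriers themselves move somewhat further: 0.3 kcal/mol in the median against 0.2 kcal/mol, less than twice as far; how true either level is lies outside these numbers. Here the gap moves by 0.2 kcal/mol and so lies within the 0.4 kcal/mol that eight of ten keep; and the order stands: the lower barrier is the ethyl member's at M06-2X/def2-TZVP and at ωB97M-V/def2-TZVP.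

How often such an estimate holds was counted on some computed cases of the class; for further cases it may hold less often.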